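In `C[Se@:5](=[O:2])[C:1](C)(C)[CH2:4]CC1CC1>>C[Se:5][OH:2].C[C:1](C)=[CH:4]CC1CC1`, the bonds that have to be made and broken are H4-O2, which forms, and H4-C4 and C1-Se5, which break. The step drawn here, read from left to right, is a selenoxide syn elimination. The reactant `C[Se@:5](=[O:2])[C:1](C)(C)[CH2:4]CC1CC1` is a selenoxide: Se5 is a stereocentre as drawn and carries a methyl group, the doubly bonded oxygen O2 and the tertiary carbon C1. Besides Se5, C1 bears two methyl groups and C4. C4 is a methylene carbon: it holds H4, one further hydrogen and another methylene group, which ends in a cyclopropyl ring of three carbons. The reacting atoms form an unbroken chain in the reactant, running from O2 through Se5, C1 and C4 to H4, with O2 and H4 at its two ends. The products are `C[Se:5][OH:2]`, in which Se5-O2 drops to a single bond, O2 is a hydroxyl oxygen bearing the former H4 and Se5 bears the methyl group and O2, and the alkene `C[C:1](C)=[CH:4]CC1CC1`, in which C4-C1 rises to a double bond. Electronic energies in the gas phase, barriers from the reactant at its lowest located minimum; both levels on geometries from B3LYP-D3(BJ)/def2-SVP. Between B3LYP-D3(BJ)/def2-SVP and B3LYP-D3(BJ)/def2-TZVP this step's barrier moves by +2.6 kcal/mol: from 15.8 kcal/mol to 18.4 kcal/mol. In its class 151 steps are computed alike, median move +2.6 kcal/mol; the middle eight tenths reach from +1.6 kcal/mol to +3.2 kcal/mol: this step lies inside that span. For a next step computed alike expect the barrier at B3LYP-D3(BJ)/def2-TZVP within 1.0 kcal/mol of its barrier at B3LYP-D3(BJ)/def2-SVP plus the class's median: eight of ten or more of the steps counted came within the allowance. If nothing is added, this step's barrier at B3LYP-D3(BJ)/def2-SVP is 2.6 kcal/mol off the one at B3LYP-D3(BJ)/def2-TZVP; once the median is added the distance is 0.0 kcal/mol (the sum: 18.4 kcal/mol): within the allowance. The 151 steps counted include this step.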